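`F[C:2]([CH:1]=[CH2:9])=[CH2:7].CN(C)/[CH:4]=[CH:8]/C=O`

Look at the two structures with me, and start where the forecaster started. The forecaster pictured a four-carbon unit adding across one carbon-carbon double bond in a single event, so that a six-membered ring would close. What did it make of the two-carbon partner? The forecaster reasoned that the dimethylamino group on C4 pushes electron density through the double bond toward the aldehyde group on C8. It thought that this conjugation would have to be given up as the new bonds grow, so that the alkene should react sluggishly. The fluorine on C2 was thought to be a weak donor that would do next to nothing for the frontier gap. From these two thoughts the forecaster expected a barrier above that of a plain enal with a plain diene.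

And the two new bonds? The forecaster argued that the dimethylamino group would get in the way of C9 and would reduce the appetite of C4 for a new bond. It reasoned, mistakenly, that the aldehyde group on C8 could take up charge as a bond develops there, though such a group takes up charge when the bond develops at the far carbon, C4. C7-C8 was therefore expected to be the tighter contact at the saddle point, and C9-C4 was expected to be the wider one. With partial bonding at both ends, the forecaster expected a transition state about midway between the two sides.

Now let us read the drawing itself before any number comes in. The whole change is `F[C:2]([CH:1]=[CH2:9])=[CH2:7].CN(C)/[CH:4]=[CH:8]/C=O>>CN(C)[C@H:4]1[CH2:9][CH:1]=[C:2](F)[CH2:7][C@@H:8]1C=O`. For the names we shall use, partner A is `[CH2:9]=[CH:1][C:2](=[CH2:7])F`, which bears C1, C2, C7 and C9, and partner B is `CN(C)/[CH:4]=[CH:8]/C=O`, which bears C4 and C8. C9-C4 forms and C7-C8 forms, and these close the ring. In the same step C9-C1 drops to a single bond, C2-C7 drops to a single bond and C4-C8 drops to a single bond. C1-C2 rises to a double bond, and it carries the fluorine in the product `CN(C)[C@H]1CC=C(F)C[C@@H]1C=O`. At the transition state the reacting atoms form a ring of six atoms, the approach is endo, and the aldehyde carbonyl group is s-cis to the reacting C4-C8 double bond. On the course of the path, the path has a single stage.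

Where do the two new contacts stand at the saddle point? Take the amino end of partner B. The optimised structure has C9-C4 at 2.13 Å at the transition state. For this contact, the forecast of 2.45 Å for C9-C4 came out 0.32 Å too long. Turn to the aldehyde end, where the calculation finds C7-C8 at 2.23 Å. The forecast of 2.15 Å for C7-C8 came out 0.08 Å too short, which counts as a hit. But the guess that C7-C8 would be the tighter of the two contacts did not hold. At the far end of the path you find C9-C4 at 1.55 Å at the product end of the path and C7-C8 at 1.54 Å.

How far has the bonding come by then? A word on definitions is needed: the bond orders are of Wiberg's kind, in the IAO basis and the charges are IAO charges, at B3LYP-D3(BJ)/def2-SVP. In these terms C9-C4 stands at 44% of its change in bond order at the transition state, and C7-C8 stands at 38% of its change in bond order. The carbon skeleton of partner A shows a bond order of 1.42 for C9-C1, a bond order of 1.39 for C1-C2 and a bond order of 1.40 for C2-C7. The alkene of partner B shows a bond order of 1.27 for C4-C8. For the pair of new bonds, the two forming bonds have made 41% of their change in bond order on average. As to the place of the saddle point along the way, the blind forecast that the transition state would be central holds: the transition state is central.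

How high is the climb? You need a convention for the energies: the level is ωB97M-V/def2-TZVP//B3LYP-D3(BJ)/def2-SVP in the gas phase and the energies are given in electronic energy, unless something else is named; a barrier is counted from the separated molecules. What does it cost to bend each molecule into shape? In the calculation, the electronic distortion energy of partner B at B3LYP-D3(BJ)/def2-SVP in the gas phase, 17.1 kcal/mol, is smaller than that of partner A, 27.3 kcal/mol. Against that cost stands an electronic interaction energy of -21.5 kcal/mol between the two distorted partners at the transition state at B3LYP-D3(BJ)/def2-SVP in the gas phase. On the geometry level itself the result is a barrier of 22.8 kcal/mol in electronic energy above the separated molecules at B3LYP-D3(BJ)/def2-SVP in the gas phase. The whole change comes with a -32.7 kcal/mol reaction energy in electronic energy between the separate, relaxed molecules of the two sides at ωB97M-V/def2-TZVP//B3LYP-D3(BJ)/def2-SVP in the gas phase. The refined energies give a barrier of 28.5 kcal/mol in electronic energy above the separated molecules at ωB97M-V/def2-TZVP//B3LYP-D3(BJ)/def2-SVP in the gas phase. On this height, the blind forecast of 26.0 kcal/mol for the barrier in electronic energy above the separated molecules at ωB97M-V/def2-TZVP//B3LYP-D3(BJ)/def2-SVP in the gas phase came out 2.5 kcal/mol too low.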